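On seeing `[CH2:6]=[O+:7][O-:8].FC(F)(F)c1ccc([CH:9]=[CH2:4])cc1>>FC(F)(F)c1ccc([C@@H:9]2[CH2:6][O:7][O:8][CH2:4]2)cc1`, the opening thought goes to the two bonds that must form, C6-C9 and O8-C4. The forecaster reasoned that two new bonds with none broken should make the step release much energy, and it reasoned that the transition state should sit early. Both forming bonds should stay distant from their final lengths at that point.

As drawn, from left to right, this step is a 1,3-dipolar cycloaddition of a carbonyl oxide to an alkene. Partner A is `[CH2:6]=[O+:7][O-:8]`, which bears C6, O7 and O8, and partner B is `[CH2:4]=[CH:9]c1ccc(C(F)(F)F)cc1`, which bears C4 and C9. The three atoms C6, O7 and O8 add across the double bond between C9 and C4. C9 bears the ring with the trifluoromethyl group in the para position, and C4 is the terminal methylene end of the alkene. The product holds a five-membered ring with two adjacent oxygens.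

The forecaster reasoned that the terminal oxygen O8 would be nucleophilic and the carbon C6 electrophilic. It reasoned that bonding at the exposed terminal carbon C4 would leave charge or radical character on C9, where the ring should spread it. The forecaster thought the trifluoromethyl group would make the attack of oxygen on C4 the leading interaction. The forecaster expected O8-C4 to be the shorter contact at the transition state and C6-C9 the longer one, because C9 should tolerate a long contact. The forecaster judged the dipole very reactive and reasoned that the barrier from the separated molecules should be positive. It expected the substituted ring to add to that barrier.

The energies come first. Energies are given in electronic energy with zero-point energy at ωB97M-V/def2-TZVP//B3LYP-D3(BJ)/def2-SVP in the gas phase, unless something else is named, and a barrier is counted from the separated molecules. For the climb out of the bound pair, the calculation returns a barrier in electronic energy with zero-point energy above the complex of the two partners at ωB97M-V/def2-TZVP//B3LYP-D3(BJ)/def2-SVP in the gas phase that comes to 3.4 kcal/mol. A second count of the same transition state gives a barrier in electronic energy with zero-point energy above the separated molecules at ωB97M-V/def2-TZVP//B3LYP-D3(BJ)/def2-SVP in the gas phase that comes to -2.4 kcal/mol. The blind forecast of 2.5 kcal/mol for the barrier in electronic energy with zero-point energy above the separated molecules at ωB97M-V/def2-TZVP//B3LYP-D3(BJ)/def2-SVP in the gas phase came out 4.9 kcal/mol too high. The minus sign means that the saddle point lies below the separated molecules, which first bind to a complex 5.8 kcal/mol below them.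

The geometry of the saddle point is the next question. This transition state has the exo shape and a single imaginary frequency of 197i cm-1. Of the stretching of the two forming bonds in the imaginary mode, C6-C9 makes up 53%. The carbon-carbon contact comes up for inspection now: the optimised structure has C6-C9 at 2.52 Å at the transition state, and the forecast of 2.55 Å for C6-C9 came out 0.03 Å too long, which counts as a hit. The reference for this contact is C6-C9 at 1.56 Å at the product end of the path.

Turning to the contact between oxygen and carbon, the same structure has O8-C4 at 2.29 Å at the transition state. The forecast of 2.05 Å for O8-C4 came out 0.24 Å too short. Its reference in the ring is O8-C4 at 1.42 Å at the product end of the path.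

The orbitals of the two partners add one comparison: the gap from the HOMO of partner B to the LUMO of partner A at B3LYP-D3(BJ)/def2-SVP, 4.2 eV, is smaller than the gap from the HOMO of partner A to the LUMO of partner B at B3LYP-D3(BJ)/def2-SVP, 5.0 eV.

There remains the question of how far the bonds have come. By bond order is meant the Wiberg bond order in the IAO basis, by charge the IAO charge, at B3LYP-D3(BJ)/def2-SVP. The computed structure has C6-C9 with a bond order of 0.19 at the transition state and O8-C4 with a bond order of 0.22. Two further bonds stand beside these, C6-O7 with a bond order of 1.45 and C9-C4 with a bond order of 1.66. On average the two forming bonds stand at 21% of their change in bond order. The blind forecast that the transition state would be early holds: this is an early transition state.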